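`[N-:2]=[N+:5]=[O:7].C1CC([CH:1]=[CH2:4])C1>>C1CC([C@@H:1]2[N:2]=[N:5][O:7][CH2:4]2)C1`

`[N-:2]=[N+:5]=[O:7].C1CC1[CH:1]=[CH2:4]>>C1CC1[C@@H:1]1[N:2]=[N:5][O:7][CH2:4]1`

One class holds both reactions shown: taken from left to right as drawn, either one is a 1,3-dipolar cycloaddition of nitrous oxide to an alkene.

The single change between the two structures is the group on C1: a cyclobutyl group in the cyclobutyl member, a cyclopropyl group in the cyclopropyl member. In each member the left-hand side holds two separate molecules, nitrous oxide with its chain N2, N5, O7 and an alkene with its double bond C1-C4. The right-hand side holds one molecule, a five-membered ring of C1, N2, N5, O7 and C4. The bond changes are the same in both members. The right-hand side has two bonds that the left-hand side lacks: O7-C4 and N2-C1 form. C1-C4 drops to a single bond, and O7-N5 drops to a single bond. The formal charges on N2 and N5 are gone. The changed group sits directly on C1, an atom whose bonds change, on both sides: on the left-hand side C1 is the alkene carbon bearing it, with C4 as the methylene end, and on the right-hand side C1 is the ring carbon bonded to N2 and C4.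

Lower means further towards the negative; at 1.0 kcal/mol or less apart, two reaction energies are too close to call; gas phase and electronic energy are common to the four reaction energies; one definition serves both members: right-hand side less left-hand side, taken between the separate, relaxed molecules of the two sides; structures are not part of the comparison: reactants and products are those optimised at B3LYP-D3(BJ)/def2-SVP for both levels.

At B3LYP/def2-SVP, -4.1 kcal/mol is computed as the reaction energy of the cyclobutyl member, -2.3 kcal/mol as that of the cyclopropyl member; the two differ by 1.8 kcal/mol, with the cyclobutyl member the lower.

For the reaction energy at B3LYP-D3(BJ)/def2-SVP the calculation returns -8.9 kcal/mol for the cyclobutyl member and -6.8 kcal/mol for the cyclopropyl member: the cyclobutyl member is lower in reaction energy by 2.1 kcal/mol.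

Run the cyclopropyl member's reaction forwards and the cyclobutyl member's backwards, on paper: the energy of that exchange is the cyclopropyl member's reaction energy less the cyclobutyl member's.

As the level changes, the cyclobutyl member's reaction energy shifts by -4.8 kcal/mol, the cyclopropyl member's by -4.5 kcal/mol: the difference goes from +1.8 kcal/mol to +2.1 kcal/mol, a change of 0.3 kcal/mol.

Within the class (245 counted pairs from 216 reactions), one reaction energy shifts by 4.9 kcal/mol and a pair's difference by 0.5 kcal/mol (median sizes); in eight pairs out of ten the difference changes by 0.9 kcal/mol at most; for the 181 pairs that can be ranked at B3LYP/def2-SVP, the ranking at B3LYP-D3(BJ)/def2-SVP is the same in 165, reversed in none and too close to call in 16; the pairs counted for the class include this pair.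

For one more pair from the class, take the difference at B3LYP-D3(BJ)/def2-SVP to be its value at B3LYP/def2-SVP: within 0.9 kcal/mol of that value eight times out of ten; of the 181 ranked pairs the ranking survives in 165; a difference changes by 0.5 kcal/mol in the median, a reaction energy on its own shifts by 4.9 kcal/mol: at least twice as much; agreement between the two settings is counted; the accuracy of either level is a separate matter.

In this pair the difference changes by 0.3 kcal/mol, within the rule's 0.9 kcal/mol; at B3LYP/def2-SVP as at B3LYP-D3(BJ)/def2-SVP, the lower reaction energy belongs to the cyclobutyl member.

How often such an estimate holds was counted on some computed cases of the class; for further cases it may hold less often.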